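`C/[CH:9]=[C:3](\C#N)[O:1][B:2](C)C.[CH2:4]=[O:6]>>C[C@H:9]([C:3](C#N)=[O:1])[CH2:4][O:6][B:2](C)C`

`C/[CH:9]=[C:3](\C(F)F)[O:1][B:2](C)C.[CH2:4]=[O:6]>>C[C@@H:9]([C:3](C(F)F)=[O:1])[CH2:4][O:6][B:2](C)C`

The two reactions shown share their class: either one, taken from left to right as drawn, is an aldol addition of a boron enolate to an aldehyde over a ring of six in which boron passes from the enolate's oxygen to the aldehyde's.

One group separates the two drawings: the cyano member carries a cyano group on C3, and the difluoromethyl member carries a difluoromethyl group there. The left-hand side of each reaction holds two molecules. One is the boron enolate, in which C3 is joined to C9 by a double bond and to O1 by a single bond, and O1 is bonded to B2, which bears two methyl groups. The other is formaldehyde, with a double bond between C4 and O6. The right-hand side of each reaction holds one open-chain molecule. Both reactions make the same changes. C9-C4 forms and links the two carbon frameworks. B2-O6 forms and places boron on the aldehyde's oxygen. O1-B2 breaks. C9-C3 drops to a single bond, O6-C4 drops to a single bond, and C3-O1 rises to a double bond, so C3 is a ketone carbon on the right. The changed group stands directly on C3 on both sides, and C3 is an atom whose bonds change. C9 is next to C3, so the group is one atom away from C9.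

Right-hand side less left-hand side, taken between the separate, relaxed molecules of the two sides: that is either member's reaction energy; the reaction energies compared are electronic ones, for the gas phase; at neither level is a structure relaxed again: reactants and products stand as optimised at B3LYP-D3(BJ)/def2-SVP; two reaction energies within 1.0 kcal/mol of each other are too close to call; otherwise the more negative one is named as the lower.

The cyano member's reaction energy at B3LYP-D3(BJ)/def2-SVP amounts to -28.8 kcal/mol, the difluoromethyl member's to -32.8 kcal/mol: the difluoromethyl member is lower in reaction energy by 4.0 kcal/mol.

The reaction energies at ωB97M-V/def2-TZVP are -28.5 kcal/mol (the cyano member) and -32.6 kcal/mol (the difluoromethyl member); the difference comes to 4.1 kcal/mol, and the lower value belongs to the difluoromethyl member.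

Run the difluoromethyl member's reaction forwards and the cyano member's backwards, on paper: the energy of that exchange is the difluoromethyl member's reaction energy less the cyano member's.

Putting ωB97M-V/def2-TZVP in place of B3LYP-D3(BJ)/def2-SVP shifts the cyano member's reaction energy by +0.3 kcal/mol and the difluoromethyl member's by +0.2 kcal/mol: the difference goes from -4.0 kcal/mol to -4.1 kcal/mol, a change of 0.1 kcal/mol.

The count for this class covers 43 pairs built from 38 reactions: 0.3 kcal/mol is the median size of a difference's change, 1.4 kcal/mol that of a reaction energy's shift; in eight pairs out of ten the change is 0.8 kcal/mol or less; a lower member can be named at B3LYP-D3(BJ)/def2-SVP in 29 pairs: at ωB97M-V/def2-TZVP the same member is lower in 27, the other in none, and the call is too close in 2; this pair was itself counted for the class.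

In the case of one more pair from this class, the difference at B3LYP-D3(BJ)/def2-SVP serves as the estimate at ωB97M-V/def2-TZVP, to within 0.8 kcal/mol eight times out of ten; the lower member stays the lower in 27 of 29 pairs that can be ranked; a difference changes by 0.3 kcal/mol in the median, a reaction energy on its own shifts by 1.4 kcal/mol: at least twice as much; the 0.8 kcal/mol reflects how the differences scatter, not how accurate either level is.

Held against that rule, this pair's difference changes by 0.1 kcal/mol, within the rule's 0.8 kcal/mol; the difluoromethyl member stays the lower member, at B3LYP-D3(BJ)/def2-SVP and at ωB97M-V/def2-TZVP.

How often such an estimate holds was counted on some computed cases of the class; for further cases it may hold less often.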